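How high is the barrier for this one molecule to come apart into two? The step as drawn is `[C:8]([CH3:6])(C)(C)[O:3][C:7](N([C@H](c1[nH]c2ccccc2n1)C)C(=S)NCc1ccccc1)=[O:4]>>C(NC(=S)N([C:7]([OH:4])=[O:3])[C@@H](C)c1[nH]c2c(cccc2)n1)c1ccccc1.C[C:8](C)=[CH2:6]`. The drawing shows a loss of isobutene from a tert-butyl carbamate.

Read the reactant first. C7 carries O4 through a double bond and O3 through a single bond. The nitrogen on C7 also bears a thiocarbonyl group and the carbon with the methyl group and the benzimidazole ring. O3 is bonded to C8, the central carbon of the tert-butyl group. C6 is one of the three methyl carbons on C8, and H6 sits on C6.

Now compare the two sides. O4-H6 forms. O3-C8 breaks, and C6-H6 breaks. C7-O4 drops to a single bond. C7-O3 turns into a double bond, and C8-C6 rises to a double bond. H6 has changed partner, and the tert-butyl group has left as isobutene, `CC(=C)C`. The nitrogen keeps C7, which now carries both oxygens.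

That leaves open questions. How far apart are O3 and C8 at the saddle? Where does H6 sit between C6 and O4? Which of the three bonds that form or break has changed the most there, and how much double-bond character do C7-O3 and C8-C6 show?

The two bonds that break have their reference values in the calculation: O3-C8 at 1.47 Å at the reactant end of the path and C6-H6 at 1.09 Å at the start of the path. For the new bond, the reference is O4-H6 at 0.98 Å at the product end. The saddle point shows lengths of 1.39 Å for O4-H6 and 2.25 Å for O3-C8 and 1.27 Å for C6-H6 at the transition state.

Lengths tell only part of it, and bond orders come next. Here, bond orders are Wiberg values, taken from GFN2-xTB. The two bonds to H6 come out as O4-H6 with a bond order of 0.29 in the transition structure and C6-H6 with a bond order of 0.52. The carbon-oxygen bond that breaks shows O3-C8 with a bond order of 0.15. Around C7, the two carbon-oxygen bonds show C7-O4 with a bond order of 1.30 and C7-O3 with a bond order of 1.49. The carbon-carbon bond of the isobutene unit shows C8-C6 with a bond order of 1.39.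

Now the cost. One convention comes with it: gas-phase free energy (Grimme's treatment of low modes, 1 atm and 298 K) is meant, measured from the reactant-side minimum. OrbMol v2 (a neural network potential) gave both energies and geometries. The potential mimics ωB97M-V/def2-TZVPD. The electronic energies were corrected by a small network trained on like steps at the potential's target DFT level. For this one molecule coming apart into two, the computation yields a barrier of 36.7 kcal/mol. And where do the two products stand? The step comes out with a reaction energy of 9.2 kcal/mol between the minima at either end, the products lying together as one complex. The path began from one initial conformer. The correction enters the electronic energy only, and the thermal terms are the potential's own.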